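`CC[S+:4]([CH2:7][CH3:5])[CH-:6]C(C)(C)C>>[CH2:5]=[CH2:7].CC[S:4][CH2:6]C(C)(C)C`

`CC[S+:4]([CH2:7][CH3:5])[CH-:6]c1c(F)c(F)c(F)c(F)c1F>>[CH2:5]=[CH2:7].CC[S:4][CH2:6]c1c(F)c(F)c(F)c(F)c1F`

Each of the two reactions drawn here, read from left to right, is an alpha',beta elimination of a free sulfonium ylide over five centres, the ylide carbon taking the beta hydrogen, giving an alkene and a sulfide.

Both starting molecules share a sulfonium centre, S4, with a positive formal charge and three carbon substituents: an ethyl group that takes no part in the change, a second ethyl group made up of C7 and C5, and the ylide carbon C6, which has a negative formal charge and one hydrogen of its own. The five reacting atoms are also common to both: S4, C6, C7, C5 and H5, one of the hydrogens on the methyl carbon C5. As drawn, H5-C6 forms, H5-C5 breaks and C7-S4 breaks, while C5-C7 rises to a double bond.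

One group separates the two reactions, and it stands directly on C6, an atom at which a bond forms. In the tert-butyl member, C6 carries a tert-butyl group. In the pentafluorophenyl member, C6 is attached to one carbon of a six-membered ring, and each of the five remaining ring carbons bears a fluorine.

Each reaction gives ethene, built from C5 and C7, and a neutral sulfide. In that sulfide, S4 remains bonded to the untouched ethyl group and to C6, which now has two hydrogens, the former H5 among them, alongside the tert-butyl group or the pentafluorophenyl ring of its member.

The barriers are given at B3LYP-D3(BJ)/def2-SVP, in the gas phase, all of them; no lower barrier is named where the two lie within 1.0 kcal/mol; one set of geometries, from B3LYP-D3(BJ)/def2-SVP, serves both kinds of energy, and the harmonic frequencies come from there too; both members' barriers are counted from the reactant at its lowest located minimum; 298.15 K and 1 atm, ideal gas, are the conditions of the free energies.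

The barriers in electronic energy are 8.9 kcal/mol for the tert-butyl member and 13.8 kcal/mol for the pentafluorophenyl member; the tert-butyl member's is the lower by 4.9 kcal/mol.

The tert-butyl member comes to a barrier of 7.8 kcal/mol in free energy, the pentafluorophenyl member to one of 11.9 kcal/mol; the gap is 4.1 kcal/mol, and the lower barrier is the tert-butyl member's.

Going from electronic energy to free energy, the barrier of the tert-butyl member moves by -1.1 kcal/mol, that of the pentafluorophenyl member by -1.9 kcal/mol: the gap (the pentafluorophenyl member's barrier less the tert-butyl member's) goes from +4.9 kcal/mol to +4.1 kcal/mol and so moves by 0.8 kcal/mol.

Taking the counted pairs of the class together, 40 pairs of 33 reactions, a gap moves by 0.4 kcal/mol in the median where a barrier moves by 2.1 kcal/mol (sizes alone), and by 0.8 kcal/mol or less in eight pairs of ten; the order that is called in electronic energy, in 24 pairs, stands in free energy in 21, is turned round in none and is too close to call in 3; this pair is among those counted.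

As for a further pair of this class, the gap in electronic energy carries over to free energy as it is, within 0.8 kcal/mol in eight cases of ten; against a gap's 0.4 kcal/mol, a barrier's own median move is 2.1 kcal/mol: twice as much or more; what is counted is what the change of the kind of energy does to a pair's gap, not the error of the harmonic treatment.

Here the gap moves by 0.8 kcal/mol, which is within the allowance of 0.8 kcal/mol; the tert-butyl member has the lower barrier in electronic energy and in free energy alike: the order holds.

How often such an estimate holds was counted on some computed cases of the class; for further cases it may hold less often.

The electronic barriers are better taken from ωB97M-V/def2-TZVP, which on the same geometries gives 17.1 kcal/mol for the tert-butyl member and 23.1 kcal/mol for the pentafluorophenyl member.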